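Start with this drawing, and ask which groups sit on or next to the reacting atoms: `CC(=O)C[C@:5]1([N:4](C)C)[N:6]=[N:2]1>>CC(=O)C[C:5][N:4](C)C.[N:6]#[N:2]`. The step drawn here, read from left to right, is a loss of dinitrogen from a diazirine to a carbene. What do you find at C5? It carries a dimethylamino group, bonded through N4, and a methylene group. That methylene group leads on to a ketone carbonyl with its methyl group, so the carbonyl carbon stands two bonds away from C5. And at the two nitrogens of the ring? N6 and N2 carry no substituent; each is bonded only to C5 and to the other nitrogen. The reactant, `CC(=O)C[C:5]1([N:4](C)C)[N:6]=[N:2]1`, contains one ring of three atoms. You read C5-N6 and C5-N2 in it as single bonds, and N6-N2 as a double bond. Which bonds are gone on the product side? C5-N6 and C5-N2 both break, and that opens the ring. Which bonds are new? No bond joins two atoms that were unbonded on the left. N6-N2 is drawn as a triple bond on the right, and those two atoms now make up a molecule of their own, dinitrogen, `N#N`. The other product, `CC(=O)C[C:5][N:4](C)C`, is the open-chain carbene, with C5 as its carbene carbon. Is there a charge to keep track of? You will find none: no formal charge is drawn on any of the three molecules. Throughout this class one molecule becomes two; the two reaction energies told here are taken between the separate, relaxed molecules of the two sides, as the product side's energy less the reactant side's; the level is B3LYP-D3(BJ)/def2-SVP in the gas phase, for geometries and harmonic frequencies too. A correction of -2.6 kcal/mol leads from this step's reaction energy of -16.0 kcal/mol in electronic energy to -18.6 kcal/mol with zero-point energy. Every vibration keeps some energy even at absolute zero, its zero-point energy; one molecule ends as two, so some vibrations have turned into free motion, and the product side holds less zero-point energy. Leaving the class aside and counting all 8,144 computed steps in which one molecule becomes two, none larger than 24 non-hydrogen atoms, -3.8 kcal/mol is the median correction, and from -5.0 kcal/mol to -2.4 kcal/mol lie four in five; for any such step of a class not counted here: take 3.8 kcal/mol off its electronic reaction energy; margin 1.4 kcal/mol. Within the class, over 107 counted steps, the correction has its median at -4.1 kcal/mol; -4.4 kcal/mol to -3.2 kcal/mol holds four of five; this step's own correction lies over that range. For a further step of the class: take 4.1 kcal/mol off its electronic reaction energy to obtain the one with zero-point energy; margin 0.9 kcal/mol (how far that range reaches from its median); such a margin covers the correction alone and says nothing of how accurate either reaction energy is. This step by the coarser rule: -19.8 kcal/mol, against -18.6 kcal/mol from the calculation, a gap of 1.2 kcal/mol, inside that rule's margin of 1.4 kcal/mol. By the class's rule the estimate is -16.0 kcal/mol less 4.1 kcal/mol, or -20.1 kcal/mol: a gap of 1.5 kcal/mol to the computed -18.6 kcal/mol, outside that rule's margin of 0.9 kcal/mol; of the two the rule by the count of molecules lands nearer.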